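The reactant end of the path holds two partners, and the whole step as drawn is `[CH:9]#[N+:8][CH2-:5].COC[C:1]1=[CH:6]CCC1>>COC[C@@:1]12CCC[C@@H:6]1[CH:9]=[N:8][CH2:5]2`.

As drawn, from left to right, this step is a 1,3-dipolar cycloaddition of a nitrile ylide to an alkene.

One partner, `[CH:9]#[N+:8][CH2-:5]`, is a chain of three heavy atoms running from C9 through N8 to C5. C9 carries one hydrogen and is triple-bonded to N8. N8 bears the positive formal charge, and C5 is a methylene end with the negative formal charge. The other partner, `COC[C:1]1=[CH:6]CCC1`, is a five-membered carbon ring with a double bond between C1 and C6. C1 bears the methoxymethyl group, and C6 bears one hydrogen.

The drawing pairs the ends of the chain with the ends of the double bond. C9-C6 forms and C5-C1 forms, so two new bonds join the partners. C6-C1 drops to a single bond. The new ring runs through C1, C6, C9, N8 and C5 and back to C1. In the drawn product, `COC[C@@:1]12CCC[C@@H:6]1[CH:9]=[N:8][CH2:5]2`, a double bond joins C9 to N8, and C1 is bonded to four carbons: the carbon of the methoxymethyl group, a ring methylene, C6 and C5. The product holds two five-membered rings that share one bond.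

Unless the sentence names something else, read every energy as electronic energy at B3LYP-D3(BJ)/def2-SVP in the gas phase and every barrier as measured from the complex of the two partners. By bond order is meant the Wiberg bond order in the IAO basis, by charge the IAO charge.

How far apart do C9 and C6 stand, and C5 and C1, near the start of the stretch, and what is the energy there? 3% of the way along the stretch of the path in which the bonds change, the electronic energy at B3LYP-D3(BJ)/def2-SVP in the gas phase lies 5.4 kcal/mol above the complex of the two partners; C9-C6 measures 2.72 Å (bond order 0.07), C5-C1 measures 2.79 Å (0.05).

Where does the transition state lie? The transition state is reached at 32% of the stretch of the path in which the bonds change.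

How high is that transition state? The calculation finds a barrier that comes to 9.7 kcal/mol in electronic energy above the complex of the two partners at B3LYP-D3(BJ)/def2-SVP in the gas phase. Beside it stands a barrier that comes to 11.8 kcal/mol in electronic energy above the complex of the two partners at ωB97M-V/def2-TZVP//B3LYP-D3(BJ)/def2-SVP in the gas phase.

How much of their change in bond order have the two forming bonds made at the transition state? The two forming bonds have made 24% of their change in bond order at the transition state, on average: by that measure (under 40% early, over 60% late) it is early; where it lies on the way, in per cent of the stretch, is another measure. The path has a single stage.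

What do C9-C6 and C5-C1 measure at the close of the stretch in which the bonds change? 99% of the way along the stretch of the path in which the bonds change, the electronic energy at B3LYP-D3(BJ)/def2-SVP in the gas phase lies 52.6 kcal/mol below the complex of the two partners; C9-C6 measures 1.63 Å (bond order 0.95), C5-C1 measures 1.75 Å (0.91).

The point at 99% of that stretch is not the path's end: its energy stands 12.3 kcal/mol above the minimum at the product end of the path. The step comes out with a -64.9 kcal/mol reaction energy in electronic energy between the minima at the two ends of the path at B3LYP-D3(BJ)/def2-SVP in the gas phase. B3LYP-D3(BJ)/def2-SVP puts this step's reaction energy too high: on the same geometries ωB97M-V/def2-TZVP gives -71.9 kcal/mol.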